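Study notes, starting at the reactant end of the path, with the two molecules as drawn. The whole step: `O=C1CC[N+:6](=[CH2:7])[N-:5]1.COC[CH:4]=[CH2:8]>>COC[C@@H:4]1[N:5]2C(=O)CC[N:6]2[CH2:7][CH2:8]1`. As drawn, from left to right, this step is a 1,3-dipolar cycloaddition of an azomethine imine to an alkene.

Left-hand molecule: `O=C1CC[N+:6](=[CH2:7])[N-:5]1`. Its ring is five-membered and carries a carbonyl group. N5 and N6 are neighbours in that ring. N5 also sits on the carbonyl carbon and has the formal minus charge. N6 has the formal plus charge, one ring methylene, and a double bond out of the ring to C7, a methylene end.

Right-hand molecule: `COC[CH:4]=[CH2:8]`. This is a plain terminal alkene. C8 is the methylene end, and C4 is the alkene carbon bearing the methoxymethyl group.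

Now the bookkeeping. Two bonds form, C7-C8 and N5-C4. C7-N6 drops to a single bond, and C8-C4 drops to a single bond. The new ring runs through C4, N5, N6, C7 and C8. The drawn product, `COC[C@H:4]1[CH2:8][CH2:7][N:6]2CCC(=O)[N:5]12`, is a bicycle of two five-membered rings, and it has neither of the formal charges left. C4 is a stereocentre there, with N5, C8, the side chain and its hydrogen around it. The transition state on this path is exo.

Terms for what comes next. The setting, unless another is named: electronic energy, B3LYP-D3(BJ)/def2-SVP, the gas phase, with a barrier measured from the complex of the two partners. By bond order is meant the Wiberg bond order in the IAO basis, by charge the IAO charge.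

On to the path, watching C7-C8 and N5-C4: once 24% of the stretch of the path in which the bonds change lies behind, the electronic energy at B3LYP-D3(BJ)/def2-SVP in the gas phase has come to 7.7 kcal/mol above the complex of the two partners; C7-C8 measures 2.52 Å (bond order 0.14), N5-C4 measures 2.47 Å (0.11).

Where does the transition state lie? The transition state is reached at 44% of the stretch of the path in which the bonds change.

How high does it stand? The calculation arrives at a barrier that comes to 10.7 kcal/mol above the complex of the two partners, in electronic energy at B3LYP-D3(BJ)/def2-SVP in the gas phase. The same geometry carries a barrier that comes to 13.8 kcal/mol above the complex of the two partners, in electronic energy at ωB97M-V/def2-TZVP//B3LYP-D3(BJ)/def2-SVP in the gas phase.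

How far have the two forming bonds come at the transition state? The two forming bonds have made 32% of their change in bond order at the transition state, on average: by that measure (under 40% early, over 60% late) it is early; where it lies on the way, in per cent of the stretch, is another measure. The path runs in one stage.

Now C7-C8 and N5-C4 once more: once 98% of the stretch of the path in which the bonds change lies behind, the electronic energy at B3LYP-D3(BJ)/def2-SVP in the gas phase has come to 24.7 kcal/mol below the complex of the two partners; C7-C8 measures 1.56 Å (bond order 0.98), N5-C4 measures 1.60 Å (0.88).

From the point at 98% of that stretch the energy has 12.0 kcal/mol yet to fall to the minimum at the product end of the path. Overall, the calculation finds a -36.7 kcal/mol reaction energy between the minima at the two ends of the path, in electronic energy at B3LYP-D3(BJ)/def2-SVP in the gas phase.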